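The drawing `[CH2:6]=[NH+:1][CH2-:3].CC(=O)N(C)[CH:5]=[CH2:8]>>CC(=O)N(C)[C@@H:5]1[CH2:3][NH:1][CH2:6][CH2:8]1` shows at once which groups sit on the reacting atoms. C5 bears a hydrogen and the nitrogen of an acetamide unit, and that nitrogen also carries a methyl group. C8 is a bare methylene end, joined to C5 by the double bond. C3 and C6 are methylene ends as well, both bonded to N1, which bears one hydrogen. C6 is double-bonded to N1, N1 carries the formal positive charge, and C3 carries the formal negative charge.

As drawn, from left to right, this step is a 1,3-dipolar cycloaddition of an azomethine ylide to an alkene.

Partner A is `[CH2:6]=[NH+:1][CH2-:3]`, which bears N1, C3 and C6, and partner B is `[CH2:8]=[CH:5]N(C)C(C)=O`, which bears C5 and C8. Two bonds form, C6-C8 and C3-C5. C6-N1 drops to a single bond, and C8-C5 drops to a single bond. The drawn product holds a five-membered ring. The amide nitrogen stays on C5 there. In the discussion below, by bond order is meant the Wiberg bond order in the IAO basis, by charge the IAO charge, at B3LYP-D3(BJ)/def2-SVP.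

The forecaster reasoned that partner A would be aggressive and electron-rich for lack of stabilizing substituents. It reasoned that partner B would be electron-rich too, because the amide nitrogen would push density onto C8. The forecaster concluded that this pairing would lack a strong donor-acceptor match, and it judged that the reactivity of the bare partner A would offset that. The amide nitrogen should diminish the orbital coefficient at C5. C8 should carry the larger coefficient. The forecaster mistook C6 for the more electrophilic end of partner A, whose two ends are in fact equivalent by resonance, and argued that C6 would seek out C8. The forecaster concluded that C6-C8 would be the further developed bond at the transition state. It expected C6-C8 to be the shorter of the two forming bonds there.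

In the calculation, the path runs in one stage. The optimised structure at its saddle point has lengths of 2.32 Å for C6-C8 and 2.54 Å for C3-C5 at the transition state. The forecast of 2.20 Å for C6-C8 is 0.12 Å shorter than the calculated value and counts as a hit. The forecast of 2.40 Å for C3-C5 is 0.14 Å shorter than the calculated value and counts as a hit.

How far has each forming bond come? The bond order of C6-C8 at the transition state, 0.32, is larger than that of C3-C5, 0.25. The blind forecast that C6-C8 would be further along than C3-C5 at the transition state has the numbers leaning its way: they put C6-C8 ahead, though not by enough on every measure for a firm call. Taken over the pair, on average the two forming bonds stand at 27% of their change in bond order at the transition state, and the saddle point is early. Within the partners themselves, the same structure has a C6-N1 bond order of 1.33 at the transition state, a C8-C5 bond order of 1.57 and an N1-C3 bond order of 1.32.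

Which partner gives electrons? Among the frontier orbitals, the gap from the HOMO of partner A to the LUMO of partner B at B3LYP-D3(BJ)/def2-SVP, 4.0 eV, is smaller than the gap from the HOMO of partner B to the LUMO of partner A at B3LYP-D3(BJ)/def2-SVP, 6.3 eV. In the charges, partner A has given up 0.10 e of charge at the transition state, and partner B has taken up 0.10 e of charge at the transition state.

What does it cost to bend each partner into shape, and how high is the climb? For the energies, unless something else is named, barriers are counted from the separated molecules and given in electronic energy, in the gas phase, at ωB97M-V/def2-TZVP//B3LYP-D3(BJ)/def2-SVP. The electronic distortion energy of partner A at B3LYP-D3(BJ)/def2-SVP in the gas phase, 7.5 kcal/mol, is larger than that of partner B, 4.8 kcal/mol. Against that cost stands an electronic interaction energy of -12.7 kcal/mol between the two distorted partners at the transition state at B3LYP-D3(BJ)/def2-SVP in the gas phase. The climb itself comes out as a 2.5 kcal/mol barrier at ωB97M-V/def2-TZVP//B3LYP-D3(BJ)/def2-SVP in the gas phase, in electronic energy, above the separated molecules. The blind forecast of 8.0 kcal/mol for the barrier in electronic energy above the separated molecules at ωB97M-V/def2-TZVP//B3LYP-D3(BJ)/def2-SVP in the gas phase lies 5.5 kcal/mol over the calculated value.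

Where does the step end? The calculation places the product at a -68.6 kcal/mol reaction energy at ωB97M-V/def2-TZVP//B3LYP-D3(BJ)/def2-SVP in the gas phase, in electronic energy, between the separate, relaxed molecules of the two sides.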